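`[BH3-:5][NH3+:6].C[C@H](c1ccc(Br)cc1)[CH:9]=[O:3]>>[BH2:5][NH2:6].C[C@H](c1ccc(Br)cc1)[CH2:9][OH:3]`

`[BH3-:5][NH3+:6].C[C@@H](C1CCC1)[CH:9]=[O:3]>>[BH2:5][NH2:6].C[C@@H](C1CCC1)[CH2:9][OH:3]`

One class holds both reactions shown: taken from left to right as drawn, either one is a transfer of two hydrogens from an amine borane to a carbonyl group.

One group separates the two reactions: where the 4-bromophenyl member carries a 4-bromophenyl group, the cyclobutyl member carries a cyclobutyl group. The first is a benzene ring with bromine para to its point of attachment; the second is a ring of four carbons, attached through one of them. On the left-hand side of each reaction stand the amine borane, with a formal negative charge on boron B5 and a formal positive charge on nitrogen N6, and an aldehyde, whose carbon C9 is doubly bonded to oxygen O3. On the right-hand side stand a neutral molecule with two hydrogens on B5 and two on N6, and a primary alcohol. The same bonds change in both members. The H6-N6 and B5-H5 bonds are gone. The H6-O3 bond and the H5-C9 bond are new, and C9-O3 drops to a single bond. The changed group stands on none of these atoms. On each side it is bonded to the carbon next to C9, one carbon away from the aldehyde group on the left and from the alcohol group on the right.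

Only the level changes; the reaction energies stay electronic and in the gas phase; two reaction energies within 1.0 kcal/mol of each other are too close to call; otherwise the more negative one is named as the lower; a reaction energy is, for both members, the difference between the separate, relaxed molecules of the two sides, left-hand side subtracted from right-hand side; reactants and products keep the structures optimised at B3LYP-D3(BJ)/def2-SVP, at whichever level their energy is computed.

For the reaction energy at B3LYP-D3(BJ)/def2-SVP the calculation returns -22.6 kcal/mol for the 4-bromophenyl member and -21.4 kcal/mol for the cyclobutyl member; the difference comes to 1.2 kcal/mol, and the lower value belongs to the 4-bromophenyl member.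

At ωB97M-V/def2-TZVP, -24.3 kcal/mol is computed as the reaction energy of the 4-bromophenyl member, -23.1 kcal/mol as that of the cyclobutyl member, so that the 4-bromophenyl member lies 1.2 kcal/mol lower.

The cyclobutyl member's reaction energy less the 4-bromophenyl member's equals the energy of an exchange on paper, in which the cyclobutyl member's reaction runs forwards and the 4-bromophenyl member's backwards.

On going from B3LYP-D3(BJ)/def2-SVP to ωB97M-V/def2-TZVP the reaction energy of the 4-bromophenyl member shifts by -1.7 kcal/mol, the one of the cyclobutyl member by -1.7 kcal/mol: the difference stays at +1.2 kcal/mol, the same to the tenth.

The count for this class covers 271 pairs built from 249 reactions: 0.5 kcal/mol is the median size of a difference's change, 1.7 kcal/mol that of a reaction energy's shift; in eight pairs out of ten the change is 1.3 kcal/mol or less; a lower member can be named at B3LYP-D3(BJ)/def2-SVP in 198 pairs: at ωB97M-V/def2-TZVP the same member is lower in 183, the other in none, and the call is too close in 15; this pair is part of that count.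

Looking ahead to the next pair of this class, no correction is applied: the difference at B3LYP-D3(BJ)/def2-SVP is taken over at ωB97M-V/def2-TZVP, and eight times out of ten that misses by 1.3 kcal/mol or less; the ranking is kept in 183 of 198 ranked pairs; the 0.5 kcal/mol of a difference compares with 1.7 kcal/mol for a reaction energy on its own: at least double; what is measured is the change of level, not the error of either level.

The rule holds exactly here: the difference is the same to the tenth at both settings; at B3LYP-D3(BJ)/def2-SVP as at ωB97M-V/def2-TZVP, the lower reaction energy belongs to the 4-bromophenyl member.

How often such an estimate holds was counted on some computed cases of the class; for further cases it may hold less often.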